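`CC(C)(C)[C:2](=[O:4])[N-:6][N+:8]#[C:7]c1ccccc1`

Student: When this compound closes up, which bonds have to change, and how high is the barrier?

Tutor: The bond to be made is C7-O4, as the reaction drawn here shows: `CC(C)(C)[C:2](=[O:4])[N-:6][N+:8]#[C:7]c1ccccc1>>CC(C)(C)[c:2]1[o:4][c:7](-c2ccccc2)[n:8][n:6]1`. As drawn, from left to right, this step is a ring closure of an N-acyl nitrile imine to a 1,3,4-oxadiazole. The drawing shows no bond breaking outright. Instead, C2-O4 drops to a single bond, N6-C2 rises to a double bond, and C7-N8 drops to a double bond. Now look at what sits around those atoms. C2 carries the tert-butyl group, and C7 carries the phenyl group. N6 bears the formal negative charge and N8 the formal positive charge. The atoms O4, C2, N6, N8 and C7 run in one chain, so joining its ends closes a ring. The product is drawn with a five-membered ring.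

That leaves several open questions. How close do the two ends of the chain come at the saddle point? How far has the new bond got there, and what has happened along the chain? Does charge shift between the two atoms that meet?

Take the distance to begin with. The optimised structure has C7-O4 at 2.31 Å at the transition state, and the closed ring has C7-O4 at 1.36 Å at the product end of the path.

How far has the bonding come? By bond order is meant the Wiberg bond order in the IAO basis, by charge the IAO charge, at B3LYP-D3(BJ)/def2-SVP. C7-O4 has made 16% of its change in bond order at the transition state, with C7-O4 with a bond order of 0.21. Along the chain, the calculation shows C2-O4 with a bond order of 1.63, N6-C2 with a bond order of 1.22 and C7-N8 with a bond order of 2.20.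

Where does that place the saddle point between reactant and product? This is an early transition state. Is there any pause on the way? The path has a single stage.

Now the charges on the two meeting atoms. The oxygen appears as O4 with a charge of -0.48 e at the reactant end of the path and O4 with a charge of -0.46 e at the transition state. Its partner appears as C7 with a charge of 0.10 e at the reactant end of the path and C7 with a charge of 0.18 e at the transition state.

What, then, does the climb cost? Barriers are counted from the minimum at the reactant end of the path; unless something else is named they are given in electronic energy, in the gas phase, at ωB97M-V/def2-TZVP//B3LYP-D3(BJ)/def2-SVP. Across the methods used, the barrier in electronic energy above the minimum at the reactant end of the path in the gas phase, always with the saddle point and the minima on both sides as optimised at B3LYP-D3(BJ)/def2-SVP, comes to 6.4 kcal/mol at B3LYP-D3(BJ)/def2-SVP, 6.3 kcal/mol at B3LYP-D3(BJ)/def2-TZVP, 6.8 kcal/mol at M06-2X/6-31G(d), 6.8 kcal/mol at ωB97X-D/def2-SVP and 5.0 kcal/mol at ωB97M-V/def2-TZVP.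

What does a polar continuum do to that figure? Going from the gas phase to the SMD (solvation model based on density) continuum model of acetonitrile at B3LYP-D3(BJ)/def2-SVP, in electronic energy, raises the barrier, counted from the reactant at its lowest located minimum, by 1.6 kcal/mol.

And where does the step end? The calculation arrives at a -42.2 kcal/mol reaction energy in electronic energy between the minima at the two ends of the path at ωB97M-V/def2-TZVP//B3LYP-D3(BJ)/def2-SVP in the gas phase.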